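I start with what is drawn. The 3-fluorophenyl member runs as `[CH3:5][OH:6].CC(C)(c1cccc(F)c1)[CH:7]=[O:1]>>[CH2:5]=[O:6].CC(C)(c1cccc(F)c1)[CH2:7][OH:1]`. In the 2-pyridyl member the aldehyde is `CC(C)([CH:7]=[O:1])c1ccccn1`, and its partner is again `[CH3:5][OH:6]`. C7 carries O1, one hydrogen and a quaternary carbon. That quaternary carbon bears two methyl groups and the ring. H5 must go from C5 to C7. H6 must go from O6 to O1. So H5-C7 and H6-O1 form, and H5-C5 and O6-H6 break. C7-O1 drops to a single bond and C5-O6 rises to a double bond.

The one change lies in the ring. The ring is bonded to the quaternary carbon, and that carbon is bonded to C7. So the change sits on no reacting atom and on no neighbour of one. The 3-fluorophenyl ring has its fluorine at the meta position. The 2-pyridyl ring has its nitrogen beside the carbon that bears the quaternary carbon.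

What should that do? The forecaster reasoned that the barrier would answer mainly to how electrophilic C7 would be. It expected both electron-poor rings to pull density away from the quaternary carbon. The forecaster judged the pull of the meta fluorine to be purely inductive. It thought the nitrogen would pull at least as strongly. It also pictured the nitrogen lone pair taking up part of the positive charge on a departing H6. It assumed that the fluorophenyl ring would have no acceptor site placed that close. The forecaster concluded that the 2-pyridyl member would have the lower barrier. It reasoned that the gap would stay small because the two rings would be electronically alike.

Now the barriers. The level is ωB97M-V/def2-TZVP//B3LYP-D3(BJ)/def2-SVP in the gas phase and the energies are given in electronic energy, unless something else is named; a barrier is counted from the separated molecules. The blind forecast that the 2-pyridyl member would have the lower barrier holds: the barrier in electronic energy above the separated molecules at ωB97M-V/def2-TZVP//B3LYP-D3(BJ)/def2-SVP in the gas phase for the 2-pyridyl member, 28.7 kcal/mol, is lower than that for the 3-fluorophenyl member, 30.6 kcal/mol.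

Next, the gap. The barrier in electronic energy above the separated molecules at ωB97M-V/def2-TZVP//B3LYP-D3(BJ)/def2-SVP in the gas phase of the 3-fluorophenyl member lies 1.9 kcal/mol above that of the 2-pyridyl member. The blind forecast of 1.5 kcal/mol for the gap by which the 2-pyridyl member would lie below the other, both barriers taken in electronic energy above the separated molecules at ωB97M-V/def2-TZVP//B3LYP-D3(BJ)/def2-SVP in the gas phase, came out 0.4 kcal/mol too small, which counts as a hit.

I turn to the two saddle points. By bond order is meant the Wiberg bond order in the IAO basis, at B3LYP-D3(BJ)/def2-SVP. I take H5-C7, then H6-O1, then H5-C5 and O6-H6. The two members are about the same in the mean share of their change in bond order that the four forming and breaking bonds have made, the share of its change in bond order that H5-C7 has made, the share of its change in bond order that H6-O1 has made, the share of its change in bond order that H5-C5 has made, the share of its change in bond order that O6-H6 has made and the synchronicity, all at the transition state.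

I set the four bonds of each member against each other. H5-C7, H6-O1, H5-C5 and O6-H6 are about equally far along at the transition state of the 3-fluorophenyl member. H5-C7, H6-O1, H5-C5 and O6-H6 are about equally far along at the transition state of the 2-pyridyl member.

Where on the path do the saddle points stand? The transition state is central in both members.

Where does the step end? The reaction energy in electronic energy between the separate, relaxed molecules of the two sides at ωB97M-V/def2-TZVP//B3LYP-D3(BJ)/def2-SVP in the gas phase for the 2-pyridyl member, 2.4 kcal/mol, is lower than that for the 3-fluorophenyl member, 4.4 kcal/mol.

One comparison remains: the barrier in electronic energy above the separated molecules at B3LYP-D3(BJ)/def2-SVP in the gas phase for the 3-fluorophenyl member, 21.6 kcal/mol, is higher than that for the 2-pyridyl member, 19.7 kcal/mol.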